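In the step `[H]/N=[CH:2]\[NH:5]NC.C=[CH2:9]>>[H]/N=[CH:2]\[CH:9]=C.CN[NH2:5]`, which bonds change, how far and which way is its barrier corrected, and what margin belongs on a further step of its class? The ring in which the bonds change, at the saddle point, holds four atoms: C2, C9, H9 and N5. In this step, as in every member of its class, a carbon-carbon bond forms, a hydrogen-nitrogen bond forms, a carbon-hydrogen bond breaks and a carbon-nitrogen bond breaks; the members are steps that start from two molecules, all from a public data set and recomputed here. Membership goes by the changing bonds and by which of them share an atom, not by what else the molecules bear; the largest member has 10 non-hydrogen atoms.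

One reactant, `[H]/N=[CH:2]\[NH:5]NC`, is an open chain of five non-hydrogen atoms. Its imine nitrogen bears one hydrogen and stands in a double bond to C2. C2 bears one hydrogen and is joined by a single bond to N5. N5 bears one hydrogen and is joined to a second nitrogen, which bears one hydrogen and a methyl group. The other reactant is ethene, `C=[CH2:9]`, in which C9 bears H9 and one further hydrogen and stands in a double bond to a methylene carbon. Four bonds change in the step: C2-C9 forms and N5-C2 breaks, so C2 is bound to C9 in place of N5; N5-H9 forms and H9-C9 breaks, so the former H9 is bound to N5 in place of C9. In the product `[H]/N=[CH:2]\[CH:9]=C`, the new carbon-carbon bond joins C2 to C9, which now bears a single hydrogen. In the product `CN[NH2:5]`, methylhydrazine, N5 now bears two hydrogens, the former H9 among them.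

In this class two molecules meet at the saddle point; level, geometries and harmonic frequencies: B3LYP-D3(BJ)/def2-SVP; ideal gases, 298.15 K, 1 atm each; barriers count from the separated molecules. Zero-point energy, thermal enthalpy and entropy all change on the way up; the first two changes, and minus the temperature times the third, make the electronic barrier a free energy of activation. In free energy the barrier of this step reads 87.3 kcal/mol, in electronic energy 79.3 kcal/mol: they differ by the correction, +8.0 kcal/mol. At the saddle point the two partners travel and tumble as one body; the free motion that is lost shows in the entropy term, +10.0 kcal/mol by itself. Among 130 steps of this class the correction runs from +8.3 kcal/mol to +11.2 kcal/mol in four cases of five, with +9.7 kcal/mol as its median; the step told here lies under that range. Adding 9.7 kcal/mol to the electronic barrier of each of these steps gave the one in free energy to within 1.5 kcal/mol in at least four cases in five: the margin to keep. Tried on this step: 79.3 kcal/mol and 9.7 kcal/mol add up to 89.0 kcal/mol; the calculation gives 87.3 kcal/mol: 1.7 kcal/mol off, outside the margin.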